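Problem. The reactant `CC(OCN)=C(N)N` gives up molecular hydrogen and closes a three-membered ring in one step: `C[C:8](O[CH2:4]N)=[C:7](N)[NH2:9]>>[H]/[N:9]=[C:7](\N)[C:8]1(C)O[CH:4]1N.[H][H]`. How high is the barrier of this step, and where between reactant and products does the saddle point stand? On the convention of the answer: energies are given in electronic energy at B3LYP-D3/TZVP in the gas phase, unless something else is named, and a barrier is counted from the reactant as the data set optimised it on its own. The RGD1 data set reports no path followed from this saddle point at a DFT level; it assigned the saddle point to this reaction with a trained classifier; the energies, at B3LYP-D3/TZVP, are the set's own, and the bond orders and charges are ours, at B3LYP-D3(BJ)/def2-SVP on the set's geometries.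

Solution. The drawn structures fix the bookkeeping. In the reactant, C4 is a methylene carbon that bears an amino group and the ether oxygen, and that oxygen is bonded to C8. C8 carries a methyl group and is doubly bonded to C7, which bears two amino groups, one of them N9 with H9. In the products, C4-H4 breaks and N9-H9 breaks, H9-H4 forms as the hydrogen molecule, and C4-C8 forms, so a ring of C4, the oxygen and C8 closes. C8-C7 drops to a single bond, and C7-N9 rises to a double bond. The six reacting atoms H4, C4, C8, C7, N9 and H9 make up a ring at the transition state.

What remains is to decide what kind of hydrogen each end gives up, how stretched each bond to hydrogen is, and what the whole costs. The forecaster pictured a pairing of a hydride with a proton. It reasoned that the oxygen and the amino group on C4 would stabilise positive charge there as H4 departs with its electron pair. It thought that N9 would release H9 as a proton while its lone pair turns into the new imine. The bond from C4 to H4 should therefore be stretched further than the bond from N9 to H9. On the cost, the forecaster argued that four bonds changing at once in a closed-shell molecule should make the barrier very high, and that the donors on C4 could bring it down only somewhat.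

For the quantities that follow, the bond orders are of Wiberg's kind, in the IAO basis and the charges are IAO charges, at B3LYP-D3(BJ)/def2-SVP on the data set's geometries. The calculation gives H4 with a charge of -0.33 e at the transition state and H9 with a charge of 0.20 e. The carbon that H4 leaves appears as C4 with a charge of 0.21 e. The geometry of the reacting ring comes out as 1.35 Å for H9-H4 and 1.90 Å for C4-C8 and 1.90 Å for C4-H4 and 1.12 Å for N9-H9. On the carbon end: the forecast of 1.55 Å for C4-H4 came out 0.35 Å too short. On the nitrogen end: the forecast of 1.30 Å for N9-H9 came out 0.18 Å too long. The bond orders set the two breaking bonds side by side: the bond order of N9-H9 at the transition state, 0.68, is larger than that of C4-H4, 0.36. On how far each has come: C4-H4 stands at 61% of its change in bond order at the transition state, and N9-H9 stands at 26% of its change in bond order. For the four bonds as a group, the four forming and breaking bonds have made 38% of their change in bond order on average, and the saddle point is early.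

Now the energies. For the forward step the calculation gives a barrier of 90.7 kcal/mol in electronic energy at B3LYP-D3/TZVP in the gas phase (above the reactant as the data set optimised it on its own). On this number: the blind forecast of 72.0 kcal/mol for the barrier in electronic energy at B3LYP-D3/TZVP in the gas phase (above the reactant as the data set optimised it on its own) came out 18.7 kcal/mol too low. Between the two sides the calculation gives a reaction energy of 25.4 kcal/mol in electronic energy at B3LYP-D3/TZVP in the gas phase (between the molecules of the two sides, each as the data set optimised it on its own). The back reaction, in which hydrogen adds and the three-membered ring opens, has a 65.3 kcal/mol reverse barrier in electronic energy at B3LYP-D3/TZVP in the gas phase (above the separate products, each as the data set optimised it on its own).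

Answer: a barrier of 90.7 kcal/mol in electronic energy at B3LYP-D3/TZVP in the gas phase (above the reactant as the data set optimised it on its own); an early transition state.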